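On seeing `CC(=O)OC[S@:8]([CH2:5][CH:4]=[CH2:7])=[O:3]>>CC(=O)OC[S:8][O:3][CH2:7][CH:4]=[CH2:5]`, the forecaster thought of the allyl group moving from sulfur to oxygen, with the electrons running round S8, O3, C7, C4 and C5.

As drawn, from left to right, this step is a [2,3]-sigmatropic rearrangement of an allylic sulfoxide or selenoxide (the Mislow-Evans type).

On the left, S8 carries O3, the ester side chain and the allyl chain, which is attached through C5, and a double bond joins C4 to C7. On the right, O3 stands between S8 and C7, and the double bond joins C4 to C5. So C7-O3 forms and C5-S8 breaks, C4-C5 rises to a double bond, and C7-C4 and S8-O3 each drop to a single bond.

The forecaster expected this direction to be uphill because it thought the sulfur-oxygen bond of the reactant stronger than the single one of the product. The forecaster reasoned that the ester side chain would pull electrons away from sulfur and would make the stretching of C5-S8 harder to support. The unsubstituted allyl chain should offer no extra stabilisation of the developing C4-C5 double bond. The forecaster reasoned that both penalties would push its barrier up. The breaking C5-S8 bond should be stretched well past its normal length. The forming C7-O3 bond was expected to lie somewhat closer to its final length. Both bonds were expected to stand roughly halfway through their changes, and the forecaster concluded that the transition state would be central.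

Now for the calculation. What follows is enthalpy at ωB97M-V/def2-TZVP on geometries from B3LYP-D3(BJ)/def2-SVP in the gas phase wherever nothing else is named, with each barrier counted from the reactant at its lowest located minimum. The step carries a reaction energy in enthalpy between the separate, relaxed molecules of the two sides at ωB97M-V/def2-TZVP//B3LYP-D3(BJ)/def2-SVP in the gas phase that comes to -1.3 kcal/mol. The top of the path is a true saddle point, with a single imaginary frequency of 275i cm-1. Keeping the structures of the saddle point and of the minima on both sides as B3LYP-D3(BJ)/def2-SVP gave them, the barrier in enthalpy above the reactant at its lowest located minimum in the gas phase is 12.4 kcal/mol at B3LYP-D3(BJ)/def2-SVP, 24.2 kcal/mol at M06-2X/def2-TZVP, 21.1 kcal/mol at ωB97X-D/6-311+G(d,p), 26.1 kcal/mol at ωB97X-D/def2-TZVP and 25.0 kcal/mol at ωB97M-V/def2-TZVP. The blind forecast of 26.0 kcal/mol for the barrier in enthalpy above the reactant at its lowest located minimum at ωB97M-V/def2-TZVP//B3LYP-D3(BJ)/def2-SVP in the gas phase lies 1.0 kcal/mol over the calculated value and counts as a hit.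

Next comes the geometry of that saddle point. The bond that breaks shows a C5-S8 distance of 1.89 Å at the reactant end of the path and a C5-S8 distance of 2.46 Å at the transition state. The forecast of 2.35 Å for C5-S8 is 0.11 Å shorter than the calculated value and counts as a hit. The new bond shows a C7-O3 distance of 1.43 Å at the product end of the path and a C7-O3 distance of 2.11 Å at the transition state. The forecast of 2.05 Å for C7-O3 is 0.06 Å shorter than the calculated value and counts as a hit. But the guess that C7-O3 would lie closer to its final length than C5-S8 to its starting length does not hold.

Lengths alone leave open how far each bond has come. By bond order is meant the Wiberg bond order in the IAO basis, by charge the IAO charge, at B3LYP-D3(BJ)/def2-SVP. The saddle point carries C5-S8 with a bond order of 0.36 at the transition state and C7-O3 with a bond order of 0.34. Around the ring stand C4-C5 with a bond order of 1.46, C7-C4 with a bond order of 1.50 and S8-O3 with a bond order of 1.17. C5-S8 stands at 55% of its change in bond order, and C7-O3 stands at 34% of its change in bond order. Along the path C5-S8 changes before C7-O3, and the path has a single stage. The two bonds move with a synchronicity of 0.76 at the transition state. On average the two forming and breaking bonds stand at 45% of their change in bond order at the transition state. The blind forecast that the transition state would be central holds: the saddle point is central. By experiment, the equilibrium between an allylic sulfoxide and its sulfenate usually lies on the side of the sulfoxide.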